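How high is the barrier of this step, `N#CC[C:5]1=[C:2](C(F)(F)F)[CH2:1][S:7](=O)(=O)[CH2:4]1>>N#CC[C:5]([C:2](C(F)(F)F)=[CH2:1])=[CH2:4].O=[S:7]=O`, and does that number change with what surrounds the molecule?

Let us begin with what stands on the ring of `N#CC[C:5]1=[C:2](C(F)(F)F)[CH2:1][S:7](=O)(=O)[CH2:4]1`. The ring has five atoms: going round, they are S7, C1, C2, C5 and C4, and C4 closes back onto S7. S7 carries two oxygen atoms, each joined to it by a double bond. Its two ring neighbours, C1 and C4, are both methylene carbons. Next along from C1 stands C2, which bears the trifluoromethyl group. Next along from C4 stands C5, which bears a cyanomethyl group, a methylene carbon linking the ring to the cyano group. C2 and C5 are joined by the one carbon-carbon double bond of the ring, and the two groups on that double bond are different.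

Now read the right-hand side. There stand sulfur dioxide, `O=[S:7]=O`, and the open-chain diene `[CH2:4]=[C:5](CC#N)[C:2](=[CH2:1])C(F)(F)F`. S7 leaves with both of its oxygen atoms, so C1-S7 breaks and C4-S7 breaks. C1 and C4 end up as the two methylene ends of the diene. C1-C2 rises to a double bond and C5-C4 rises to a double bond, while C2-C5 drops to a single bond. The trifluoromethyl group stays on C2 and the cyanomethyl group stays on C5. Two bonds break and none forms, and the other three bonds change their order. All of this belongs to one step, with one saddle point between the ring and the two products.

How much energy separates the ring from that saddle point?

Energies are electronic, at B3LYP-D3(BJ)/def2-SVP; the barrier is counted from the minimum at the reactant end of the path; each number in a solvent rests on single points at the gas-phase geometries and is set against the gas phase; 0.5 kcal/mol or less counts as about the same. The calculation gives this step a barrier of 19.7 kcal/mol in the gas phase. In acetonitrile the conductor-like model raises the barrier by 2.2 kcal/mol and SMD raises it by 2.7 kcal/mol. In toluene the conductor-like model raises the barrier by 1.3 kcal/mol and SMD raises it by 1.6 kcal/mol. Acetonitrile leaves the barrier 0.9 kcal/mol above where toluene leaves it, both in the conductor-like model. The charges are IAO charges. The labelled atoms are C1, C2, C4, C5 and S7 as drawn: at them C1-S7 and C4-S7 break, C1-C2 and C5-C4 rise to double bonds, and C2-C5 drops to a single bond. Signs aside, the labelled atoms bear 0.66 e less charge at the transition state than at the reactant end of the path. In every 100 steps computed alike whose labelled atoms bear over 0.10 e less charge, signs aside, at the transition state, acetonitrile in the conductor-like model lowers the barrier in 31, raises it in 32 and leaves it about the same in 37: this step belongs to the 32 with the higher barrier; in SMD acetonitrile raises this step's barrier. This step's gas-phase barrier is better taken from ωB97M-V/def2-TZVP, which on the same geometries gives 33.5 kcal/mol.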